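Which groups sit next to the metal in `[Rh+2:3]<-1<-2<-3<-4([O:1]C(=[O:2])C(C)(C)C)(<-[c]5(C)[c]1(C)[c]4(C)[c-]2(C)[c]53C)<-[n:5]1c(-c2ccc(F)c([cH:6]2)F)cc(-c2cccc(c2)C#N)cn1>>[Rh+2:3]<-1<-2<-3<-4<-5(<-[O:1]=C(C(C)(C)C)[OH:2])(<-[c-]6([c]5([c]2([c]4(C)[c]36C)C)C)C)[c:6]2c(-c3[n:5]1ncc(-c1cc(C#N)ccc1)c3)ccc(F)c2F`? At the start Rh3 holds pentamethylcyclopentadienyl and pivalate. Beside them sits N5 of the pyridazine ring, and that ring carries a difluorophenyl group whose edge holds C6 and H6. The drawing leaves it out, but at the start C6 is in contact with Rh3. What happens next? As drawn, Rh3-C6 and H6-O2 form, and C6-H6 breaks. What happens here is a metalation of an aromatic carbon by rhodium, with the proton passed to a bound carboxylate. The complex bears a single positive charge in all, with no counterion. Both energies and geometries come from OrbMol v2, which is a neural network potential.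

A forecaster took this step blind, with a note on the starting form, the drawing and the kind of step, and no number. It reasoned that the pentamethylcyclopentadienyl ring enriched rhodium while the positive charge kept the metal electrophilic enough to hold the arene edge at C6, and that N5 anchored the aryl ring, leaving little strain in the closing metallacycle. Since the start already had a one-oxygen pivalate with C6 touching the metal, it judged much of the geometric cost paid and looked for a lower barrier than one counted from a chelate. It took O2 for a strong internal base, helped by the electron-donating tert-butyl group and within reach of H6, and it held that the fluorine beside C6 acidified H6 and stabilised the new metal-aryl bond, while the crowding of the ring methyl groups against the pivalate opposed all this only mildly. For the product it pictured the acid still on the metal through O1 and a strong rhodium-aryl bond, which made the step moderately downhill. It placed the saddle point fairly central, with proton transfer well advanced, the bond from Rh3 to C6 almost formed and C6-H6 well stretched.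

How far has C6 come towards the metal? Rh3-C6 reads 2.26 Å at the saddle, against 2.63 Å in the first minimum and 2.04 Å in the second minimum. For Rh3-C6 in the transition structure the guess stood at 2.19 Å, 0.07 Å too short. And the proton? C6-H6 passes from 1.09 Å in the first minimum to 1.29 Å at the transition state. The forecast of 1.36 Å for C6-H6 at the saddle lay 0.07 Å too long. H6-O2 runs from 1.36 Å in the transition structure to 0.98 Å in the second minimum. At the transition state the angle C6-H6-O2 comes to 163°. What of the other neighbours of the metal? Rh3-N5 moves from 2.09 Å through 2.10 Å in the transition structure to 2.09 Å. At the transition state Rh3-O1 measures 2.08 Å; it is 2.04 Å in the first minimum and 2.17 Å in the second minimum. The angle N5-Rh3-C6 is 76° at the saddle and 78° in the second minimum. The angle O1-Rh3-C6 measures 100° in the transition state.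

Now the energies. OrbMol v2 was fitted to ωB97M-V/def2-TZVPD, and a small network taught at that level on like steps corrected the electronic energies. How tall is the climb? Counting starts at the starting minimum, in gas-phase electronic energy. This step has a barrier that comes to 4.4 kcal/mol. The barrier comes from a single starting conformer. The barrier counts from the form with one free carboxylate arm, not from the chelate. The guess for the barrier, 9.0 kcal/mol, lay 4.6 kcal/mol too high. The end lies 14.1 kcal/mol below the start. On end minus start the forecaster named -6.0 kcal/mol, which is 8.1 kcal/mol too high. The second minimum faces a return barrier of 18.5 kcal/mol. Zero-point energy is missing from the electronic energies, while a hydrogen moves in this step. Only this one step of the cycle was computed.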